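Two molecules meet in `C=C[N:8]=[N+:7]=[N-:3].CN(C)[CH:1]=[CH2:9]>>C=C[N:8]1[N:7]=[N:3][C@H:1](N(C)C)[CH2:9]1`. The first, `C=C[N:8]=[N+:7]=[N-:3]`, is a chain of three nitrogen atoms: N8 carries a vinyl group, N7 in the middle is drawn with a positive formal charge, and the terminal N3 with a negative one. The second, `CN(C)[CH:1]=[CH2:9]`, is an alkene in which C1 carries a dimethylamino group and C9 is an unsubstituted methylene end.

Which bonds have to change? The product `C=C[N:8]1[N:7]=[N:3][C@H:1](N(C)C)[CH2:9]1` holds a ring of five atoms as drawn. N8-C9 forms and N3-C1 forms. The vinyl-bearing nitrogen is thus joined to the methylene end, and the terminal nitrogen to the carbon with the dimethylamino group. C9-C1 drops to a single bond, and so does N8-N7. The vinyl group and the dimethylamino group stay outside the ring, each on the atom that bore it at the start.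

What shape does the saddle point have? In the calculation the reacting atoms form a ring of five atoms there: N8, N7, N3, C1 and C9. The saddle point and the minima on both sides of it were optimised at B3LYP-D3(BJ)/def2-SVP in the gas phase, and every other level named below is a single point on those structures.

How high is the climb at the level of the geometries? One convention comes ahead of any energy: unless something else is named, an energy here is an electronic energy at B3LYP-D3(BJ)/def2-SVP in the gas phase, and a barrier is counted from the separated molecules. The calculation finds a barrier of 16.4 kcal/mol in electronic energy above the separated molecules at B3LYP-D3(BJ)/def2-SVP in the gas phase. For the whole step it arrives at a -26.7 kcal/mol reaction energy in electronic energy between the separate, relaxed molecules of the two sides at B3LYP-D3(BJ)/def2-SVP in the gas phase.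

What does the same basis set give once the level's name is written without the dispersion suffix? The single points yield a barrier of 23.3 kcal/mol in electronic energy above the separated molecules at B3LYP/def2-SVP//B3LYP-D3(BJ)/def2-SVP in the gas phase, next to a -20.3 kcal/mol reaction energy in electronic energy between the separate, relaxed molecules of the two sides at B3LYP/def2-SVP//B3LYP-D3(BJ)/def2-SVP in the gas phase. As for the shift, in electronic energy in the gas phase, the change from B3LYP-D3(BJ)/def2-SVP to B3LYP/def2-SVP//B3LYP-D3(BJ)/def2-SVP raises the barrier, counted from the separated molecules, by 6.9 kcal/mol.

What does the other basis set give, with the suffix back in the name? Here the computed values are a barrier of 14.1 kcal/mol in electronic energy above the separated molecules at B3LYP-D3(BJ)/6-31G(d)//B3LYP-D3(BJ)/def2-SVP in the gas phase and a -29.8 kcal/mol reaction energy in electronic energy between the separate, relaxed molecules of the two sides at B3LYP-D3(BJ)/6-31G(d)//B3LYP-D3(BJ)/def2-SVP in the gas phase. Set against the level of the geometries, in electronic energy in the gas phase, the change from B3LYP-D3(BJ)/def2-SVP to B3LYP-D3(BJ)/6-31G(d)//B3LYP-D3(BJ)/def2-SVP lowers the barrier, counted from the separated molecules, by 2.4 kcal/mol.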